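In `c1ccc([C:6]#[N+:8][CH2-:5])cc1.C[C:4]#[C:1]c1ccoc1>>C[C:4]1=[C:1](c2ccoc2)[C:6](c2ccccc2)=[N:8][CH2:5]1` the bonds to be made are C6-C1 and C5-C4, and no pair of bonded atoms is drawn apart in the product. The step drawn here, read from left to right, is a 1,3-dipolar cycloaddition of a nitrile ylide to an alkyne. The ylide `[CH2-:5][N+:8]#[C:6]c1ccccc1` is a chain of three atoms, C6, N8 and C5. C6 carries a phenyl ring and is joined by a triple bond to N8, which bears the formal positive charge. N8 is joined by a single bond to C5, a methylene end that bears the formal negative charge. The alkyne `C[C:4]#[C:1]c1ccoc1` has its triple bond between C1 and C4. C1 carries a furan ring, attached through a ring carbon that is not adjacent to the ring oxygen, and C4 carries a methyl group. C6-C1 joins the phenyl-bearing carbon of the ylide to the furan-bearing carbon of the alkyne, and C5-C4 joins the methylene end to the methyl-bearing carbon. The product `C[C:4]1=[C:1](c2ccoc2)[C:6](c2ccccc2)=[N:8][CH2:5]1` is an uncharged five-membered ring of four carbons and one nitrogen, in which C1-C4 is drawn as a double bond, C6 is joined to N8 by a double bond, and C5 is a ring methylene group between N8 and C4. Barriers from the separated molecules, in electronic energy, in the gas phase, on geometries optimised at B3LYP-D3(BJ)/def2-SVP. At M06-2X/def2-TZVP this step's barrier is 10.9 kcal/mol, at ωB97M-V/def2-TZVP 10.1 kcal/mol: a move by -0.8 kcal/mol. Among the 143 steps of its class computed alike the median move is -0.4 kcal/mol; between -0.7 kcal/mol and 0.0 kcal/mol lie eight of ten: this step lies under the lower end of that span. In the median the class hardly moves, by -0.4 kcal/mol: what matters is the allowance; for a next step computed alike expect the barrier at ωB97M-V/def2-TZVP within 0.4 kcal/mol of its barrier at M06-2X/def2-TZVP plus the class's median: of the steps counted, eight of ten or more bear that out. For this step the sum of 10.9 kcal/mol and the median is 10.5 kcal/mol; the barrier at ωB97M-V/def2-TZVP is 10.1 kcal/mol, 0.4 kcal/mol away, within the allowance; without the median the distance is 0.8 kcal/mol; the allowance is the greater distance from the median to an end of the span, so a step past the end nearer the median may still lie within it. This step is itself among the 143 steps counted.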